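`C[CH:8]=[CH2:5].N[NH:6][CH:2]=O`

Two bonds have to be made here, C5-C2 and C8-N6, and one has to be broken, N6-C2. That can be read directly off the drawn reaction, `C[CH:8]=[CH2:5].N[NH:6][CH:2]=O>>C[CH:8]([CH2:5][CH:2]=O)[NH:6]N`. The alkene `C[CH:8]=[CH2:5]` carries a methyl group on C8 and has C5 as its methylene end. Its partner `N[NH:6][CH:2]=O` has the formyl carbon C2 bonded to N6, and N6 bears an amino group. In the product `C[CH:8]([CH2:5][CH:2]=O)[NH:6]N` the two alkene carbons stand between C2 and N6: C5 holds the formyl group, C8 holds the hydrazine nitrogen. C8-C5 drops to a single bond. The reacting atoms C2, C5, C8 and N6 form a ring of four atoms at the transition state.

A drawing says what changes and nothing on how. So what has to be known? How high is the barrier? Where on the path does the transition state lie? Does the breaking of N6-C2 go along with the making of C5-C2, or does one of them run in front? Each of these needs a number or a computed fact, and each number needs its convention stated beforehand.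

On the convention for the energies: what follows is electronic energy at B3LYP-D3(BJ)/def2-SVP in the gas phase wherever nothing else is named, with each barrier counted from the complex of the two partners. On the measure of bonding: bond orders are Wiberg bond orders in the IAO basis.

Now to the reactant end of the path. What there is to look at is the distance between C5 and C2, the distance between C8 and N6, and the state of the bond that joins N6 to C2. In the calculation, at 24% of the stretch of the path in which the bonds change the electronic energy at B3LYP-D3(BJ)/def2-SVP in the gas phase is 45.3 kcal/mol above the complex of the two partners, with C5-C2 at 2.14 Å (bond order 0.20), C8-N6 at 2.20 Å (0.11), N6-C2 at 1.48 Å (0.92).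

The next thing to know is where the top stands. According to the computed path, the transition state lies at 39% of the stretch of the path in which the bonds change. How high is it there? The saddle point stands at a barrier in electronic energy above the complex of the two partners at B3LYP-D3(BJ)/def2-SVP in the gas phase that comes to 55.0 kcal/mol. A sceptic asks whether a second functional tells something else, and on the same geometry it yields a barrier in electronic energy above the complex of the two partners at ωB97M-V/def2-TZVP//B3LYP-D3(BJ)/def2-SVP in the gas phase that comes to 56.1 kcal/mol.

Beyond the top the same three distances are to be watched again, now on the product side, with an eye on what remains between N6 and C2. In the optimised path, at 75% of the stretch of the path in which the bonds change the electronic energy at B3LYP-D3(BJ)/def2-SVP in the gas phase is 21.2 kcal/mol above the complex of the two partners, with C5-C2 at 1.58 Å (bond order 0.92), C8-N6 at 1.52 Å (0.93), N6-C2 at 1.83 Å (0.44).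

One question is still open, the one on sequence. Where does each of the two bonds in question pass the middle of its own change? For the carbon-carbon bond, C5-C2 reaches half of its change at 38% of the stretch of the path in which the bonds change. For the carbon-nitrogen bond of the formyl group, N6-C2 reaches half of its change at 59% of that stretch. As for the sequence of these two, along the path N6-C2 lags behind C5-C2.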